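On seeing `O=C1C[C@H]([OH:1])C[C@@H](/C=C/c2cccc(Cl)c2Cl)O1.CN(C)c1cc[n+:4]([C:6](C)=O)cc1.CC(=O)[O-:8]>>C[C:6](=O)[O:1][C@H]1CC(=O)O[C@H](/C=C/c2cccc(Cl)c2Cl)C1.CC(=O)[OH:8].CN(C)c1cc[n:4]cc1`, the forecaster reasoned that the acetyl dimethylaminopyridinium would be a very good electrophile, and that its dimethylamino group would temper it somewhat. The forecaster was given the structures, the changing bonds, the method and what was asked, but no number. As drawn, the step is an acyl transfer from an acyl pyridinium ion to an alcohol, with a carboxylate taking the proton.

The substrate is a six-membered lactone bearing a hydroxyl group and an alkenyl side chain that ends in a dichlorophenyl ring. In the drawn reactants, C6 is the carbonyl carbon of the acetyl group and is bonded to N4, which carries the positive charge. H1 is bonded to O1, and O8 carries the negative charge of the acetate. Between reactants and products, O1-C6 and H1-O8 form, while C6-N4 and O1-H1 break. All three products are neutral as drawn.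

The forecaster judged the secondary hydroxyl group on the lactone ring to be moderately hindered but accessible. The forecaster inferred a barrier height from these two judgements. The forecaster reasoned that acetic acid was much more acidic than an alcohol in the gas phase, and mistook this to mean that the proton should be strongly drawn toward acetate as O1 gained alkoxide character, when in fact it means that acetate is a weaker base than an alkoxide. The forecaster expected H1 to sit closer to O8 than to O1 at the saddle. The forecaster expected O1-C6 to be long but well developed there, with the carbonyl carbon beginning to pyramidalise.

A neural network potential named OrbMol v2 gave both geometries and energies. The potential imitates ωB97M-V/def2-TZVPD. A small network taught on like steps at the potential's target DFT level adjusted the electronic energies and left the geometries unchanged. The scale is gas-phase electronic energy, from the minimum on the reactant side; in that minimum the molecules lie together as one complex.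

What is the barrier? The acyl transfer has an 11.3 kcal/mol barrier, and the blind forecast of 12.0 kcal/mol for the barrier lies 0.7 kcal/mol over the calculated value. The same step has a -18.6 kcal/mol reaction energy, between the two end minima, where the products lie together as one complex. The barrier starts from a single conformer and arrangement of the partners, and a lower one may exist.

What do the changing bonds look like at the transition state? The bond orders are of Wiberg's kind, taken from GFN2-xTB. The reactants show C6-N4 measuring 1.46 Å at the path's start and O1-H1 measuring 1.00 Å at the reactant end. The saddle point has a C6-N4 length of 1.52 Å in the transition state and O1-H1 measuring 1.22 Å at the saddle. The same structure carries a bond order of 0.84 for C6-N4 and a bond order of 0.39 for O1-H1.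

Turning to the acetyl carbon and the alcohol oxygen, the product has O1-C6 at 1.36 Å at the path's product end. The optimised saddle point has O1-C6 at 1.94 Å in the transition structure, and the forecast of 1.75 Å for O1-C6 is 0.19 Å shorter than the calculated value. Its electronic structure gives a bond order of 0.34 for O1-C6.

On the acetate side, the product has H1-O8 measuring 0.98 Å at the path's product end. The transition state carries a bond order of 0.44 for H1-O8. Its geometry has an H1-O8 distance of 1.19 Å at the saddle point, and the guess of 1.12 Å for H1-O8 is 0.07 Å shorter than the calculated value. Electronic energies include no zero-point energy, while a hydrogen moves in this step. The path ends with the pyridine off the carbon, and a shallow adduct in between cannot be ruled out at the reference level.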